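The bonds to account for in `C[C:8]#[N+:6][CH-:1]/[CH:4]=[C:10](/c1cccc(Cl)c1)[CH3:3]>>C/[CH:8]=[N:6]/[CH:1]=[CH:4]\[C:10](c1cccc(Cl)c1)=[CH2:3]` are H3-C8, which forms, and H3-C3, which breaks. The step drawn here, read from left to right, is a [1,6] shift of hydrogen from a methyl group, cis to the dipole on the far carbon of the vinyl group, to the nitrile carbon of a C-vinyl nitrile ylide, giving a 2-azatriene. In the reactant `C[C:8]#[N+:6][CH-:1]/[CH:4]=[C:10](\[CH3:3])c1cccc(Cl)c1`, C8 carries a methyl group and a triple bond to N6, and N6 bears the formal positive charge. C1, bonded to N6, bears the formal negative charge and one hydrogen. C1 is joined to C4, which also has one hydrogen and is double-bonded to C10. C10 holds a phenyl ring with chlorine meta to the point of attachment, plus the methyl group C3 that supplies H3. In the product `[CH2:3]=[C:10](/[CH:4]=[CH:1]\[N:6]=[CH:8]\C)c1cccc(Cl)c1`, both formal charges are gone. C8 holds the former H3 beside its methyl group, and its bond to N6 is drawn double. C3 keeps two hydrogens and is a methylene end. C3-C10 rises to a double bond, C10-C4 drops to a single bond, and C4-C1 rises to a double bond. One level serves throughout, B3LYP-D3(BJ)/def2-SVP, and the energies are electronic; the geometries are those optimised in the gas phase, and a solvent model enters by single-point energies on them; barriers are heights above the reactant at its lowest located minimum. The barrier of this step is 12.6 kcal/mol in the gas phase, 13.8 kcal/mol in a conductor-like polarizable continuum model of acetonitrile, a shift of +1.2 kcal/mol with the change of medium. Looking at all 166 counted steps of this class, the barrier shifts by a median of +1.2 kcal/mol, in eight of ten steps by +0.8 kcal/mol to +1.5 kcal/mol; this step belongs to those counted and lies within that span. When a further step of the class is taken up, the estimate of the barrier in the conductor-like model of acetonitrile is the value in the gas phase plus 1.2 kcal/mol, in most cases within 0.4 kcal/mol, the farthest that the span runs from its median; the margin is on the shift alone, not on how true the continuum model is. Put to this step, the rule gives 12.6 kcal/mol plus 1.2 kcal/mol, or 13.8 kcal/mol: to the tenth the barrier computed in the conductor-like model of acetonitrile; the barrier in the gas phase, left as it is, lies 1.2 kcal/mol from the value computed in the conductor-like model of acetonitrile.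

How often such an estimate holds was counted on some computed cases of the class; for further cases it may hold less often.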